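In `F[C@H:1]([CH2:5][CH:6]=[CH2:4])[C:8](c1ccccc1)=[CH2:7]>>F/[CH:1]=[C:8](\c1ccccc1)[CH2:7][CH2:4][CH:6]=[CH2:5]` one bond has to be made and one broken: C4-C7 forms and C5-C1 breaks. C1 carries the fluorine and C8 carries the phenyl ring. Reading the two sides against each other, C6-C5 rises to a double bond, as does C1-C8, while C4-C6 drops to a single bond and C8-C7 drops to a single bond. As drawn, from left to right, this step is a Cope rearrangement.

What has to be known next is what stands at the top of the path. The saddle point and the minima on both sides were optimised at B3LYP-D3(BJ)/def2-SVP in the gas phase. At the saddle point the reacting atoms form a ring of six atoms, in a boat. Every other level here is a single point on those structures. Two things stay open. How much does the barrier depend on the level? And how high is it at each one?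

Before any energy can be trusted, its terms must be fixed: the setting, unless another is named: electronic energy, B3LYP-D3(BJ)/def2-SVP, the gas phase, with a barrier measured from the reactant at its lowest located minimum.

What does a new basis set do when the rest of the level stays? From B3LYP-D3(BJ)/def2-SVP to B3LYP-D3(BJ)/6-31G(d)//B3LYP-D3(BJ)/def2-SVP the barrier, counted from the reactant at its lowest located minimum, moves by 0.3 kcal/mol: the two values count as about the same; both barriers are in electronic energy in the gas phase. The next level has a different functional and a different basis set from the geometry's own. From B3LYP-D3(BJ)/def2-SVP to M06-2X/6-31G(d)//B3LYP-D3(BJ)/def2-SVP the barrier, counted from the reactant at its lowest located minimum, rises by 4.7 kcal/mol; both barriers are in electronic energy in the gas phase. That same functional with its other basis set comes last. From B3LYP-D3(BJ)/def2-SVP to M06-2X/6-311+G(d,p)//B3LYP-D3(BJ)/def2-SVP the barrier, counted from the reactant at its lowest located minimum, rises by 5.1 kcal/mol; both barriers are in electronic energy in the gas phase.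

Those are differences, and a sceptic wants the values behind them. At the start stands a 39.8 kcal/mol barrier at B3LYP-D3(BJ)/def2-SVP in the gas phase, in electronic energy, above the reactant at its lowest located minimum. The first single point on those structures gives a 39.5 kcal/mol barrier at B3LYP-D3(BJ)/6-31G(d)//B3LYP-D3(BJ)/def2-SVP in the gas phase, in electronic energy, above the reactant at its lowest located minimum. The second returns a 44.5 kcal/mol barrier at M06-2X/6-31G(d)//B3LYP-D3(BJ)/def2-SVP in the gas phase, in electronic energy, above the reactant at its lowest located minimum. For the third, the calculation has a 44.9 kcal/mol barrier at M06-2X/6-311+G(d,p)//B3LYP-D3(BJ)/def2-SVP in the gas phase, in electronic energy, above the reactant at its lowest located minimum.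

The two ends of the path are still to be compared. What separates the reactant from the product at each of these levels? The answer starts with a 0.7 kcal/mol reaction energy at B3LYP-D3(BJ)/def2-SVP in the gas phase, in electronic energy, between the reactant and the product, each at its lowest located minimum. Next comes a 0.8 kcal/mol reaction energy at B3LYP-D3(BJ)/6-31G(d)//B3LYP-D3(BJ)/def2-SVP in the gas phase, in electronic energy, between the reactant and the product, each at its lowest located minimum. The third value is a 1.2 kcal/mol reaction energy at M06-2X/6-31G(d)//B3LYP-D3(BJ)/def2-SVP in the gas phase, in electronic energy, between the reactant and the product, each at its lowest located minimum. The fourth is a 2.1 kcal/mol reaction energy at M06-2X/6-311+G(d,p)//B3LYP-D3(BJ)/def2-SVP in the gas phase, in electronic energy, between the reactant and the product, each at its lowest located minimum.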